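`N#Cc1cccc([C:1]2=[CH:9][CH2:2][S:6](=O)(=O)[CH2:8][CH:5]=[CH:7]2)c1>>N#Cc1cccc(/[C:1]([CH:9]=[CH2:2])=[CH:7]/[CH:5]=[CH2:8])c1.O=[S:6]=O`

`CC(C)[C:1]1=[CH:9][CH2:2][S:6](=O)(=O)[CH2:8][CH:5]=[CH:7]1>>CC(C)/[C:1]([CH:9]=[CH2:2])=[CH:7]/[CH:5]=[CH2:8].O=[S:6]=O`

Taken from left to right as drawn, each of the two reactions is a cheletropic loss of sulfur dioxide from a 2,7-dihydrothiepine 1,1-dioxide to a hexa-1,3,5-triene whose middle double bond is cis along the chain.

The single change between the two structures is the group on C1: a 3-cyanophenyl ring in the 3-cyanophenyl member, an isopropyl group in the isopropyl member. In the 3-cyanophenyl member the link to C1 runs through a ring carbon, in the isopropyl member through the carbon bearing the two methyl groups. On the left-hand side of each reaction stands one molecule, with a seven-membered ring. That ring runs through C1, C9, C2, S6, C8, C5 and C7, and S6 carries two oxygen atoms. On the right-hand side stand two molecules: sulfur dioxide, which holds S6 and its two oxygen atoms, and an open carbon chain running C2, C9, C1, C7, C5, C8. The same bonds change in both members. C2-S6 breaks and C8-S6 breaks. C2-C9 rises to a double bond, C1-C7 rises to a double bond, and C5-C8 rises to a double bond. C9-C1 drops to a single bond and C7-C5 drops to a single bond. On both sides of each reaction the changed group is bonded to C1, the atom shared by C9-C1 and C1-C7. C1 stands two bonds from C2 and three bonds from C8, the two carbon atoms bonded to S6 on the left-hand side.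

The reaction energies compared come from the single level B3LYP-D3(BJ)/def2-SVP, for the gas phase; the four numbers rest on the structures optimised at B3LYP-D3(BJ)/def2-SVP, on which the harmonic frequencies are computed at the same level; one definition serves both members: right-hand side less left-hand side, taken between the separate, relaxed molecules of the two sides; lower means more negative or less positive, and a lower member is named only where the two differ by more than 1.0 kcal/mol; free energy is meant at 298.15 K, with each molecule as an ideal gas at 1 atm; both reactions split one molecule into two; the entropy gained with the new free motion enters only the free energy, with a minus sign.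

For the reaction energy in electronic energy the calculation returns 13.1 kcal/mol for the 3-cyanophenyl member and 14.1 kcal/mol for the isopropyl member; neither is named as the lower, since 1.0 kcal/mol is too close to call.

In free energy the 3-cyanophenyl member shows a reaction energy of -4.8 kcal/mol, the isopropyl member one of -3.5 kcal/mol: a difference of 1.3 kcal/mol, and the 3-cyanophenyl member lies lower.

Subtracting the 3-cyanophenyl member's reaction energy from the isopropyl member's gives the energy of a formal exchange: the isopropyl member's reaction forwards, the 3-cyanophenyl member's backwards.

Between electronic energy and free energy the shifts in reaction energy are -17.9 kcal/mol for the 3-cyanophenyl member, -17.6 kcal/mol for the isopropyl member; the difference between the two changes by 0.3 kcal/mol, from +1.0 kcal/mol to +1.3 kcal/mol.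

In this class, where 128 pairs of 92 reactions are counted, 0.3 kcal/mol is the median size of a difference's change, 17.9 kcal/mol that of a reaction energy's shift; in eight pairs out of ten the change is 0.7 kcal/mol or less; a lower member can be named in electronic energy in 82 pairs: in free energy the same member is lower in 75, the other in none, and the call is too close in 7; this pair is one of the pairs counted for the class.

Given a further pair from this class, take the difference as it stands in electronic energy and use that value in free energy: eight pairs out of ten stay within 0.7 kcal/mol; in 75 of the 82 ranked pairs the lower member stays the same; single reaction energies are shifted at least twice as much, 17.9 kcal/mol against 0.3 kcal/mol in the median; the 0.7 kcal/mol reflects how the differences scatter, not how accurate the harmonic treatment is.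

In this pair the difference changes by 0.3 kcal/mol, within the rule's 0.7 kcal/mol; the call is too close in electronic energy; in free energy the lower reaction energy belongs to the 3-cyanophenyl member.

How often such an estimate holds was counted on some computed cases of the class; for further cases it may hold less often.

With the geometries unchanged, a better level, ωB97M-V/def2-TZVP, gives electronic reaction energies of +21.0 kcal/mol for the 3-cyanophenyl member and +22.7 kcal/mol for the isopropyl member. In free energy that makes +3.1 kcal/mol for the 3-cyanophenyl member and +5.1 kcal/mol for the isopropyl member, which is uphill, not downhill.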